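Student: If the structures stay as they are and only the level of theory changes, how high is the barrier of this step?

Tutor: Start with the two molecules as drawn. In `O[CH:2]=[CH2:6]` the hydroxyl group sits on C2, and C2 is double-bonded to the methylene carbon C6. In `C=[CH:4][C:3](=O)CN` the carbonyl carbon C3 carries its oxygen and an aminomethyl group, and its remaining neighbour is C4, the inner carbon of a vinyl group. Now look at the product, `C=[CH:4][CH:2](O)[CH2:6][C:3](=O)CN`. The vinyl group has left C3 and sits on C2, and C6 stands between C2 and C3. Reading the two drawings against each other, C2-C4 forms, C6-C3 forms, C3-C4 breaks, and C2-C6 drops to a single bond. At the saddle point the reacting atoms C2, C4, C3 and C6 form a ring of four atoms.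

The level is B3LYP-D3(BJ)/def2-SVP in the gas phase and the energies are given in electronic energy, unless something else is named; a barrier is counted from the separated molecules. The saddle point and the minima on both sides were optimised at this level, and every other level here is a single point on those structures. That leaves three questions for us. How high is the barrier at the level of the structures? What does the dispersion term do to it? And what do the remaining levels give?

Our starting figure is a 55.5 kcal/mol barrier in electronic energy above the separated molecules at B3LYP-D3(BJ)/def2-SVP in the gas phase. The next level keeps the basis set and leaves out the dispersion term. It yields a 62.9 kcal/mol barrier in electronic energy above the separated molecules at B3LYP/def2-SVP//B3LYP-D3(BJ)/def2-SVP in the gas phase. At B3LYP-D3(BJ)/def2-SVP, in electronic energy, the D3(BJ) dispersion term lowers the barrier, counted from the separated molecules, by 7.4 kcal/mol.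

Two levels remain, and they share a basis set. The first of them brings a 59.7 kcal/mol barrier in electronic energy above the separated molecules at M06-2X/def2-TZVP//B3LYP-D3(BJ)/def2-SVP in the gas phase. In electronic energy in the gas phase, the change from B3LYP-D3(BJ)/def2-SVP to M06-2X/def2-TZVP//B3LYP-D3(BJ)/def2-SVP raises the barrier, counted from the separated molecules, by 4.2 kcal/mol. The second brings a 60.1 kcal/mol barrier in electronic energy above the separated molecules at ωB97M-V/def2-TZVP//B3LYP-D3(BJ)/def2-SVP in the gas phase. In electronic energy in the gas phase, the change from B3LYP-D3(BJ)/def2-SVP to ωB97M-V/def2-TZVP//B3LYP-D3(BJ)/def2-SVP raises the barrier, counted from the separated molecules, by 4.6 kcal/mol.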